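`C/[N:8]=[C:2](\N)[NH:5][C:1](=O)O`

C1-N8 forms and N5-C1 breaks: those are the two events that carry the carboxyl group from one nitrogen of the guanidine to the other. In the reactant `C/[N:8]=[C:2](\N)[NH:5][C:1](=O)O` the acid carbon C1 hangs on N5, which also carries a hydrogen, while N8 bears the methyl group and is drawn with a double bond to the central carbon C2. In the product `[H]/[N:5]=[C:2](\N)[N:8](C)[C:1](=O)O` the roles of the two nitrogens are swapped. N8 now holds both the methyl group and C1. C2-N8 drops to a single bond, and N5-C2 rises to a double bond, with N5 keeping its hydrogen. The amino group on C2 and the acid group itself are drawn the same on both sides.

C1, N5, C2 and N8 are the atoms involved, and at the saddle point they form a ring of four atoms, with C1 passed across from N5 to N8 over C2. The saddle point and the minima on both sides of it were optimised at B3LYP-D3(BJ)/def2-SVP, and every other level named below is a single point on those structures.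

A synthetic chemist reading such a result has two plain questions. How high is the barrier for this shift? And how far does that number depend on the level at which the energy is taken?

A word on bookkeeping comes before any energy: what follows is electronic energy at B3LYP-D3(BJ)/def2-SVP in the gas phase wherever nothing else is named, with each barrier counted from the minimum at the reactant end of the path.

The dispersion term is the place to start: at B3LYP-D3(BJ)/def2-SVP, in electronic energy, the D3(BJ) dispersion term moves the barrier, counted from the minimum at the reactant end of the path, by 0.4 kcal/mol, which counts as about the same. Next comes another functional with another basis set: in electronic energy in the gas phase, the change from B3LYP-D3(BJ)/def2-SVP to M06-2X/def2-TZVP//B3LYP-D3(BJ)/def2-SVP moves the barrier, counted from the minimum at the reactant end of the path, by 0.7 kcal/mol, which counts as about the same. For the remaining level, in electronic energy in the gas phase, the change from B3LYP-D3(BJ)/def2-SVP to ωB97M-V/def2-TZVP//B3LYP-D3(BJ)/def2-SVP moves the barrier, counted from the minimum at the reactant end of the path, by 0.7 kcal/mol, which counts as about the same.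

Now the barriers themselves: keeping the structures of the saddle point and of the minima on both sides as B3LYP-D3(BJ)/def2-SVP gave them, the barrier in electronic energy above the minimum at the reactant end of the path in the gas phase is 33.0 kcal/mol at B3LYP-D3(BJ)/def2-SVP, 33.4 kcal/mol at B3LYP/def2-SVP, 33.7 kcal/mol at M06-2X/def2-TZVP and 32.3 kcal/mol at ωB97M-V/def2-TZVP.

What does the step return once C1 sits on N8? The geometry's own level yields a reaction energy in electronic energy between the minima at the two ends of the path at B3LYP-D3(BJ)/def2-SVP in the gas phase that comes to -5.2 kcal/mol. Leaving out the dispersion term, one finds a reaction energy in electronic energy between the minima at the two ends of the path at B3LYP/def2-SVP//B3LYP-D3(BJ)/def2-SVP in the gas phase that comes to -4.1 kcal/mol. Then comes a reaction energy in electronic energy between the minima at the two ends of the path at M06-2X/def2-TZVP//B3LYP-D3(BJ)/def2-SVP in the gas phase that comes to -4.8 kcal/mol. The series closes with a reaction energy in electronic energy between the minima at the two ends of the path at ωB97M-V/def2-TZVP//B3LYP-D3(BJ)/def2-SVP in the gas phase that comes to -4.5 kcal/mol.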